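We begin with the bonds, and we put the whole step on the board first: `Cc1nc(N2CCCC2)c2nnn(-c3ccc(C(C)C)c[c:4]3[Br:2])c2n1.[Cu:1]<-1(<-[NH:5](CC[NH]1C)C)[N:3]1CCCC1=[O:6]>>[Cu:1]<-1([c:4]2cc(C(C)C)ccc2-n2nnc3c2nc(nc3N2CCCC2)C)([Br:2])(<-[NH](CC[NH:5]1C)C)[N:3]1CCCC1=[O:6]`. As drawn, Cu1-C4 and Cu1-Br2 form, and C4-Br2 breaks. What happens here is the cleavage of an aryl-halogen bond at a neutral copper complex, an oxidative addition.

The organic partner is an aryl bromide. Br2 sits on C4 of a benzene ring, and that ring also carries an isopropyl group. The carbon beside C4 holds a nitrogen of a triazole, and the triazole is fused to a pyrimidine that bears a methyl group and a pyrrolidine ring. The origin of the energies and geometries is OrbMol v2, a neural network potential.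

Now we turn to the metal partner. At the start Cu1 holds dimethylethylenediamine and a deprotonated pyrrolidinone. N3, the ring nitrogen of that five-membered lactam, is the atom bonded to Cu1, and O6 is its carbonyl oxygen. H5 sits on a nitrogen of the diamine, and that nitrogen also holds a methyl group. The final drawing keeps both ligands on Cu1.

The drawing leaves several things open, and we take them in turn. Do the partners begin apart, or do they already sit together? At the start the two drawn molecules form one complex; the aryl halide is not yet bound to Cu1 at the start, and its approach is part of the climb. Which spin state do we follow? The complex was taken as a singlet at all three points.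

How far does the breaking bond stretch? C4-Br2 runs from 1.89 Å through 2.20 Å at the top of the barrier to 3.01 Å. What does the metal hold on the way? Cu1-C4 is 2.05 Å at the top of the barrier and 1.89 Å in the final form, and at the top of the barrier Cu1-Br2 is 2.40 Å, in the final form 2.36 Å. What happens to the lactam nitrogen on the metal? At the top of the barrier Cu1-N3 is 1.99 Å, in the final form 1.91 Å. How does the geometry at Cu1 open out? At the top of the barrier the angle C4-Cu1-Br2 is 59°, in the final form 90°, and the angle N3-Cu1-C4 moves from 94° at the top of the barrier to 83° in the final form. Does the diamine keep its contact with the lactam oxygen throughout? The distance H5···O6 moves from 2.0 Å in the starting form to 1.8 Å at the top of the barrier and to 1.9 Å in the final form.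

We are ready for the energies. OrbMol v2 imitates ωB97M-V/def2-TZVPD; a small network trained at this level on similar steps corrected the electronic energies. Zero-point energy is left out of the electronic energies. The zero is the first minimum, with gas-phase electronic energy, if nothing else is said. The climb costs a 14.1 kcal/mol barrier in electronic energy. Only one starting arrangement and conformer of the partners was followed. We also read off a return barrier of 10.8 kcal/mol in electronic energy. The step ends 3.3 kcal/mol above its start in electronic energy.

On the free energy side of the board we write a free energy barrier of 12.0 kcal/mol at 298 K and one atmosphere (low modes after Grimme). The thermal terms were taken from the uncorrected potential. The free energy of the step at 298 K comes to 1.5 kcal/mol. Only this step of the cycle was calculated. At the end of this step one nitrogen of the chelating ligand is held only loosely by copper.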